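A: Two bonds are at stake in `C[S@@:8](=O)[O:7][CH2:4][C:9](C(F)F)=[CH2:2]>>C[S@:8](=O)([CH2:2][C:9](C(F)F)=[CH2:4])=[O:7]`: C2-S8 forms and C4-O7 breaks.

B: What is attached to what at the start?

A: S8 carries the methyl group, a doubly bonded oxygen and O7. O7 is bonded to C4, and C4 to C9, which bears the difluoromethyl group and is doubly bonded to C2. As drawn, from left to right, this step is a [2,3] rearrangement of an allyl sulfinate to an allyl sulfone.

B: Which other bonds have to change?

A: C2-C9 drops to a single bond, C9-C4 rises to a double bond, and O7-S8 gains double-bond character. At the transition state the reacting atoms form a ring of five atoms: S8, O7, C4, C9 and C2.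

B: Then the open matters are these. How high is the saddle point? From which minimum does the count start? How far does the number move with the level of theory, and how far with a solvent model?

A: Unless something else is named, barriers are counted from the reactant at its lowest located minimum and given in electronic energy, in the gas phase, at ωB97M-V/def2-TZVP//B3LYP-D3(BJ)/def2-SVP. On that count the calculation finds a barrier that comes to 34.2 kcal/mol above the reactant at its lowest located minimum, in electronic energy at ωB97M-V/def2-TZVP//B3LYP-D3(BJ)/def2-SVP in the gas phase.

B: The path itself starts from a minimum at its reactant end. What does the count from that point come to?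

A: From there the step has a barrier that comes to 34.0 kcal/mol above the minimum at the reactant end of the path, in electronic energy at ωB97M-V/def2-TZVP//B3LYP-D3(BJ)/def2-SVP in the gas phase.

B: Now keep the geometries and change the level. What does each one give?

A: The barrier in electronic energy above the reactant at its lowest located minimum in the gas phase, always with the saddle point and the minima on both sides as optimised at B3LYP-D3(BJ)/def2-SVP, comes to 34.7 kcal/mol at B3LYP-D3(BJ)/def2-SVP, 28.9 kcal/mol at PBE0-D3(BJ)/def2-TZVP, 33.9 kcal/mol at ωB97X-D/def2-TZVP and 34.2 kcal/mol at ωB97M-V/def2-TZVP.

B: Take the shifts against the geometry's own level, one at a time.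

A: From B3LYP-D3(BJ)/def2-SVP to PBE0-D3(BJ)/def2-TZVP//B3LYP-D3(BJ)/def2-SVP the barrier, counted from the reactant at its lowest located minimum, falls by 5.8 kcal/mol; both barriers are in electronic energy in the gas phase.

B: And the other one?

A: From B3LYP-D3(BJ)/def2-SVP to ωB97X-D/def2-TZVP//B3LYP-D3(BJ)/def2-SVP the barrier, counted from the reactant at its lowest located minimum, moves by 0.8 kcal/mol: the two values count as about the same; both barriers are in electronic energy in the gas phase.

B: Now the continuum solvent models, at the geometry's own level.

A: At B3LYP-D3(BJ)/def2-SVP, in electronic energy, a conductor-like polarizable continuum model of toluene in place of the gas phase lowers the barrier, counted from the reactant at its lowest located minimum, by 1.7 kcal/mol.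

B: The other model of that solvent?

A: At B3LYP-D3(BJ)/def2-SVP, in electronic energy, the SMD (solvation model based on density) continuum model of toluene in place of the gas phase lowers the barrier, counted from the reactant at its lowest located minimum, by 1.5 kcal/mol.

B: And the second solvent?

A: At B3LYP-D3(BJ)/def2-SVP, in electronic energy, a conductor-like polarizable continuum model of acetonitrile in place of the gas phase lowers the barrier, counted from the reactant at its lowest located minimum, by 3.0 kcal/mol.

B: Its other model?

A: At B3LYP-D3(BJ)/def2-SVP, in electronic energy, the SMD (solvation model based on density) continuum model of acetonitrile in place of the gas phase lowers the barrier, counted from the reactant at its lowest located minimum, by 3.0 kcal/mol.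

B: Where does the step lead?

A: The step shows a 1.3 kcal/mol reaction energy between the minima at the two ends of the path, in electronic energy at B3LYP-D3(BJ)/def2-SVP in the gas phase. It also shows a -13.5 kcal/mol reaction energy between the minima at the two ends of the path, in electronic energy at ωB97M-V/def2-TZVP//B3LYP-D3(BJ)/def2-SVP in the gas phase.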